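`C[c:7]1[c:6](N)[nH][o:8][c:3]1=[O:9]`

The bonds change within a ring of four atoms at the saddle point: C6, C7, C3 and O8. In the reactant `C[c:7]1[c:6](N)[nH][o:8][c:3]1=[O:9]` these atoms already belong to a five-membered ring, in which O8 links the ring nitrogen to the carbonyl carbon C3, C3 is joined to the methyl-bearing C7, and C7 is joined to C6, the carbon that carries the amino group. The exocyclic oxygen O9 stands on C3. The product `C[C:7]([C@@:6]1(N)N[O:8]1)=[C:3]=[O:9]` keeps every atom but connects them otherwise. The bond C3-O8 breaks, which opens the five-membered ring at its carbonyl carbon. The bond C6-O8 forms, so that O8, C6 and the ring nitrogen make up a three-membered ring. C3, freed from O8, is drawn with two double bonds, one to C7 and one to O9, and C6 becomes a stereocentre with four single bonds. The whole step reads `C[c:7]1[c:6](N)[nH][o:8][c:3]1=[O:9]>>C[C:7]([C@@:6]1(N)N[O:8]1)=[C:3]=[O:9]`.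

The saddle point and the minima on either side of it were optimised at B3LYP-D3(BJ)/def2-SVP in the gas phase. Every other level discussed below is a single point on those geometries. Two questions are then open for this case. How high is the barrier for moving O8 from C3 to C6 across the four-membered ring? And by how much does that number move when the same stationary points are evaluated with another functional and another basis set?

A convention comes before any value: energies are given in electronic energy at B3LYP-D3(BJ)/def2-SVP in the gas phase, unless something else is named, and a barrier is counted from the minimum at the reactant end of the path. For the height of the barrier, on the geometries optimised at B3LYP-D3(BJ)/def2-SVP, the saddle point's and those of the minima on both sides, the barrier in electronic energy above the minimum at the reactant end of the path in the gas phase comes to 70.3 kcal/mol at M06-2X/def2-TZVP, 67.0 kcal/mol at ωB97M-V/def2-TZVP and 68.1 kcal/mol at B3LYP-D3(BJ)/def2-SVP.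

The energy of the product end is a separate matter. At the geometry's own level the calculation gives a reaction energy of 52.4 kcal/mol in electronic energy between the minima at the two ends of the path at B3LYP-D3(BJ)/def2-SVP in the gas phase. The first of the two single-point levels gives a reaction energy of 47.6 kcal/mol in electronic energy between the minima at the two ends of the path at M06-2X/def2-TZVP//B3LYP-D3(BJ)/def2-SVP in the gas phase. The second gives a reaction energy of 48.1 kcal/mol in electronic energy between the minima at the two ends of the path at ωB97M-V/def2-TZVP//B3LYP-D3(BJ)/def2-SVP in the gas phase.

What remains is the displacement of the barrier against the level of the optimisation, taken in the same order of levels. According to the calculation, going from B3LYP-D3(BJ)/def2-SVP to M06-2X/def2-TZVP//B3LYP-D3(BJ)/def2-SVP, in electronic energy in the gas phase, raises the barrier, counted from the minimum at the reactant end of the path, by 2.1 kcal/mol. For the other functional, going from B3LYP-D3(BJ)/def2-SVP to ωB97M-V/def2-TZVP//B3LYP-D3(BJ)/def2-SVP, in electronic energy in the gas phase, lowers the barrier, counted from the minimum at the reactant end of the path, by 1.1 kcal/mol.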